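`COC(=O)[C:2](/[CH:7]=[N:3]/c1cccc(F)c1)=[N+:5]=[N-:9]`

The question is which bonds change when this open-chain reactant closes its ring, and what the calculation says of the step and of a further step of its class. C2 carries a methyl ester group, joined through its carbonyl carbon, and a diazo group, whose nitrogen N5 is bonded to C2 and whose nitrogen N9 stands at the end of the chain. C2 is also bonded to C7, a carbon with one hydrogen, and C7 is joined by a double bond to the imine nitrogen N3. N3 bears a phenyl ring with a fluorine meta to N3. As drawn, N5 has a formal positive charge and N9 a formal negative charge. The reaction is `COC(=O)[C:2](/[CH:7]=[N:3]/c1cccc(F)c1)=[N+:5]=[N-:9]>>COC(=O)[c:2]1[cH:7][n:3](-c2cccc(F)c2)[n:9][n:5]1`. The step drawn here, read from left to right, is a ring closure of an alpha-diazoimine to a 1,2,3-triazole.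

Reactant and product are isomers. In the reactant, N9, N5, C2, C7 and N3 form an open chain with N9 and N3 at its two ends. The new bond is N3-N9, which joins these ends and closes the ring. No bond breaks as drawn. N3-C7 and C2-N5 drop to single bonds, and C7-C2 gains double-bond character. N9, a terminal atom on the left, has two neighbours on the right, N5 and N3. N3 has three: C7, N9 and the carbon of the phenyl ring. The formal charges on N5 and N9 are gone on the product side. The product has a five-membered ring of two carbons and three nitrogens.

The energies are electronic, in the gas phase; one set of geometries, optimised at B3LYP-D3(BJ)/def2-SVP, serves both levels; a reaction energy is the difference between the reactant and the product, each at its lowest located minimum. For this step the calculation gives a reaction energy of -15.3 kcal/mol at M06-2X/def2-TZVP and of -17.8 kcal/mol at ωB97M-V/def2-TZVP; the shift is -2.5 kcal/mol. Over 92 counted steps of this class, the shift has its median at -2.4 kcal/mol; -2.9 kcal/mol to -1.8 kcal/mol holds eight of ten; this step is among those counted and lies inside that span. For a further step in this class, take 2.4 kcal/mol off the value at M06-2X/def2-TZVP, and the result estimates its reaction energy at ωB97M-V/def2-TZVP, usually to within 0.6 kcal/mol, as far as that span reaches from the median; that margin is on the change of level alone. Worked on this step, -15.3 kcal/mol less 2.4 kcal/mol makes -17.7 kcal/mol; the calculation at ωB97M-V/def2-TZVP has -17.8 kcal/mol, a gap of 0.1 kcal/mol, inside the margin.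

How often such an estimate holds was counted on some computed cases of the class; for further cases it may hold less often.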